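`CC(=O)O/[CH:3]=[CH:2]/[CH:1]=[CH2:5].CC(=O)OC[CH:9]=[O:7]`

How high is the barrier of the step below, and how far does that number differ from one level of theory to another?

The bonds to be made are C3-C9 and C5-O7, and the reaction as drawn is `CC(=O)O/[CH:3]=[CH:2]/[CH:1]=[CH2:5].CC(=O)OC[CH:9]=[O:7]>>CC(=O)OC[C@@H:9]1[C@H:3](OC(C)=O)[CH:2]=[CH:1][CH2:5][O:7]1`. C3-C9 joins C3, the diene carbon that bears the acetoxy group, to the carbonyl carbon C9, which carries the acetoxymethyl group. C5-O7 joins the methylene end of the diene, C5, to the carbonyl oxygen O7. In the drawing, no bond is broken outright; three double bonds give way instead. C3-C2 drops to a single bond, C1-C5 drops to a single bond and C9-O7 drops to a single bond, while C2-C1 rises to a double bond. The drawn product holds a ring of six atoms: O7, C5, C1, C2, C3 and C9.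

The step drawn here, read from left to right, is a hetero-Diels-Alder reaction of a diene with a heterodienophile.

At the saddle point the reacting atoms form a ring of six atoms, and the transition state is endo, with acetoxymethyl as the reference group. The saddle point and the minima on both sides were optimised at B3LYP-D3(BJ)/def2-SVP, and every other level in this answer is a single point on those geometries. Two questions stay open. What barrier and what reaction energy does each level give? What shift separates each single-point barrier from the barrier at the geometry's own level?

The level is B3LYP-D3(BJ)/def2-SVP in the gas phase, the energies are given in electronic energy and a barrier is counted from the separated molecules, unless something else is named.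

The calculation gives the step a 15.9 kcal/mol barrier in electronic energy above the separated molecules at B3LYP-D3(BJ)/def2-SVP in the gas phase. From reactants to product, the step comes out with a -30.2 kcal/mol reaction energy in electronic energy between the separate, relaxed molecules of the two sides at B3LYP-D3(BJ)/def2-SVP in the gas phase.

Two further levels share the basis set of the geometry's own level, and they come next. The first of them assigns the step a 14.6 kcal/mol barrier in electronic energy above the separated molecules at PBE0-D3(BJ)/def2-SVP//B3LYP-D3(BJ)/def2-SVP in the gas phase. Its single points also yield a -37.5 kcal/mol reaction energy in electronic energy between the separate, relaxed molecules of the two sides at PBE0-D3(BJ)/def2-SVP//B3LYP-D3(BJ)/def2-SVP in the gas phase. What does the shift amount to? In electronic energy in the gas phase, the change from B3LYP-D3(BJ)/def2-SVP to PBE0-D3(BJ)/def2-SVP//B3LYP-D3(BJ)/def2-SVP lowers the barrier, counted from the separated molecules, by 1.3 kcal/mol.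

The second of them brings a 19.3 kcal/mol barrier in electronic energy above the separated molecules at ωB97X-D/def2-SVP//B3LYP-D3(BJ)/def2-SVP in the gas phase. For the reaction, this single point comes to a -35.2 kcal/mol reaction energy in electronic energy between the separate, relaxed molecules of the two sides at ωB97X-D/def2-SVP//B3LYP-D3(BJ)/def2-SVP in the gas phase. And the shift here? In electronic energy in the gas phase, the change from B3LYP-D3(BJ)/def2-SVP to ωB97X-D/def2-SVP//B3LYP-D3(BJ)/def2-SVP raises the barrier, counted from the separated molecules, by 3.4 kcal/mol.

The last level differs from the geometry's own level in functional and basis set alike. Its single points assign the step a 20.6 kcal/mol barrier in electronic energy above the separated molecules at M06-2X/6-311+G(d,p)//B3LYP-D3(BJ)/def2-SVP in the gas phase. The reaction stands at a -31.5 kcal/mol reaction energy in electronic energy between the separate, relaxed molecules of the two sides at M06-2X/6-311+G(d,p)//B3LYP-D3(BJ)/def2-SVP in the gas phase. One shift remains to be stated: in electronic energy in the gas phase, the change from B3LYP-D3(BJ)/def2-SVP to M06-2X/6-311+G(d,p)//B3LYP-D3(BJ)/def2-SVP raises the barrier, counted from the separated molecules, by 4.7 kcal/mol.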